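`CC(=O)[C:1](C)=[N+:6]=[N-:9].C[C:3]#[C:4]c1ccccn1`

The diazo carbon C1 of `CC(=O)C(C)=[N+]=[N-]` carries an acetyl group and a methyl group; in `C[C:3]#[C:4]c1ccccn1` the alkyne carbon C3 carries a methyl group, and C4 carries a pyridine ring, joined through the ring carbon next to the ring nitrogen. As drawn, the whole step reads `CC(=O)[C:1](C)=[N+:6]=[N-:9].C[C:3]#[C:4]c1ccccn1>>CC(=O)[C@@:1]1(C)[N:6]=[N:9][C:4](c2ccccn2)=[C:3]1C`. The bonds C1-C3 and N9-C4 form, C1-N6 drops to a single bond, C3-C4 drops to a double bond, and the product holds a ring of five atoms. As drawn, from left to right, this step is a 1,3-dipolar cycloaddition of a diazo compound to an alkyne.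

From the structures one would expect the acetyl group on C1 to draw electron density from the diazo carbon and to make it less nucleophilic. The forecaster reasoned that alkynes would be poorer dipolarophiles, and it expected a barrier held up from both sides. The forecaster expected two pi bonds to give way to two new sigma bonds, and it judged that trade strongly favourable in energy. It reasoned that the conjugation of the acetyl group with the dipole would be lost. It expected a clearly downhill step all the same.

Unless something else is named, an energy here is an electronic energy at ωB97M-V/def2-TZVP on geometries from B3LYP-D3(BJ)/def2-SVP in the gas phase and a barrier is counted from the separated molecules. The calculation finds a barrier of 16.7 kcal/mol at ωB97M-V/def2-TZVP//B3LYP-D3(BJ)/def2-SVP in the gas phase, in electronic energy, above the separated molecules. On the climb to the saddle point, the blind forecast of 22.0 kcal/mol for the barrier in electronic energy above the separated molecules at ωB97M-V/def2-TZVP//B3LYP-D3(BJ)/def2-SVP in the gas phase turned out 5.3 kcal/mol too high.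

That count begins with the two molecules apart. A second starting point stands at the reactant end of the path, and from there the calculation arrives at a barrier of 25.9 kcal/mol at ωB97M-V/def2-TZVP//B3LYP-D3(BJ)/def2-SVP in the gas phase, in electronic energy, above the complex of the two partners. Counted from the complex of the two partners the barrier in electronic energy at B3LYP-D3(BJ)/def2-SVP in the gas phase is 12.5 kcal/mol higher than counted from the separated molecules. The depth of the complex is no sharp number here: in a double-zeta basis close partners borrow each other's basis functions, and that lowers both the complex and the transition state by a few kcal/mol against the separated molecules.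

The level of theory comes next, with the geometries left as they are. The barrier in electronic energy above the separated molecules in the gas phase, always with the saddle point and the minima on both sides as optimised at B3LYP-D3(BJ)/def2-SVP, comes to 13.2 kcal/mol at B3LYP-D3(BJ)/def2-SVP, 16.8 kcal/mol at B3LYP-D3(BJ)/def2-TZVP, 19.3 kcal/mol at M06-2X/def2-TZVP, 16.2 kcal/mol at ωB97X-D/def2-SVP and 16.7 kcal/mol at ωB97M-V/def2-TZVP. Within one functional, going from B3LYP-D3(BJ)/def2-SVP to B3LYP-D3(BJ)/def2-TZVP//B3LYP-D3(BJ)/def2-SVP, in electronic energy in the gas phase, raises the barrier, counted from the separated molecules, by 3.6 kcal/mol. With the basis kept, going from B3LYP-D3(BJ)/def2-SVP to ωB97X-D/def2-SVP//B3LYP-D3(BJ)/def2-SVP, in electronic energy in the gas phase, raises the barrier, counted from the separated molecules, by 3.0 kcal/mol. With both functional and basis changed, going from B3LYP-D3(BJ)/def2-SVP to M06-2X/def2-TZVP//B3LYP-D3(BJ)/def2-SVP, in electronic energy in the gas phase, raises the barrier, counted from the separated molecules, by 6.1 kcal/mol.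

The surrounding medium comes last. Going from the gas phase to a conductor-like polarizable continuum model of acetonitrile at B3LYP-D3(BJ)/def2-SVP, in electronic energy, raises the barrier, counted from the separated molecules, by 3.2 kcal/mol; going from the gas phase to the SMD (solvation model based on density) continuum model of acetonitrile at B3LYP-D3(BJ)/def2-SVP, in electronic energy, raises the barrier, counted from the separated molecules, by 3.2 kcal/mol. Going from the gas phase to a conductor-like polarizable continuum model of toluene at B3LYP-D3(BJ)/def2-SVP, in electronic energy, raises the barrier, counted from the separated molecules, by 1.7 kcal/mol; going from the gas phase to the SMD (solvation model based on density) continuum model of toluene at B3LYP-D3(BJ)/def2-SVP, in electronic energy, raises the barrier, counted from the separated molecules, by 2.2 kcal/mol.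

The step ends in a -40.0 kcal/mol reaction energy at ωB97M-V/def2-TZVP//B3LYP-D3(BJ)/def2-SVP in the gas phase, in electronic energy, between the minima at the two ends of the path. The same path shows a -32.1 kcal/mol reaction energy at B3LYP-D3(BJ)/def2-SVP in the gas phase, in electronic energy, between the minima at the two ends of the path. The step also shows a -53.3 kcal/mol reaction energy at ωB97M-V/def2-TZVP//B3LYP-D3(BJ)/def2-SVP in the gas phase, in electronic energy, between the separate, relaxed molecules of the two sides. The blind forecast of -40.0 kcal/mol for the reaction energy in electronic energy between the separate, relaxed molecules of the two sides at ωB97M-V/def2-TZVP//B3LYP-D3(BJ)/def2-SVP in the gas phase turned out 13.3 kcal/mol too high.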